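The forecaster pictured `[CH3:4][OH:3].C[C:8](C)=[N:6]c1cccnc1>>[CH2:4]=[O:3].C[CH:8](C)[NH:6]c1cccnc1` as a step in which all the bond changes would run through a single cyclic arrangement with no intermediate. The step drawn here, read from left to right, is an uncatalysed transfer of two hydrogens from an alcohol to an imine. Partner A is `[CH3:4][OH:3]`, which bears H3, O3, C4 and H4, and partner B is `C[C:8](C)=[N:6]c1cccnc1`, which bears N6 and C8.

Read from the drawing, C4 carries H4 and is joined to O3, and O3 carries H3. In partner B, C8 is doubly bonded to N6 and carries two methyl groups, while N6 is joined to a pyridine ring. The bonds H4-C8 and H3-N6 form, and H4-C4 and O3-H3 break. As drawn, C4-O3 rises to a double bond and C8-N6 drops to a single bond. Partner A thus ends as the carbonyl compound on the right of the arrow, and partner B ends as the amine, with the former H4 on C8 and the former H3 on N6. The pyridine ring and both methyl groups keep their bonds as drawn.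

The forecaster judged that the two methyl groups on C8 would make the arrival of H4 a little harder. The pyridine ring was thought to draw density from N6, which would help the transfer to C8 and would make N6 a weaker acceptor of H3. The forecaster reasoned that partner A would be a poor source of H4 and that the carbonyl product would be relatively high in energy. The forecaster concluded that the step should be close to thermoneutral or slightly uphill. The forecaster reasoned that the cyclic transition state would have to pay for partial charge separation and a rigid geometry. Those costs were expected to set the height of the barrier. The forecaster assumed that the motion of H4 would be the main coordinate of the step. A step near thermoneutral should then place the transition state midway along that motion. H4-C4 would be stretched at that point, and H4-C8 would be slightly longer. The forecaster concluded that the transition state would be central.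

The calculation locates a saddle point with a single imaginary frequency of 859i cm-1, and the path runs in one stage. Which bonds carry that motion? H4-C8 makes up 38% of the stretching of the four forming and breaking bonds in the imaginary mode, and O3-H3 makes up 30% of the stretching of the four forming and breaking bonds in the imaginary mode. Alongside these, H4-C4 makes up 23% of the stretching of the four forming and breaking bonds in the imaginary mode, and H3-N6 makes up 9% of the stretching of the four forming and breaking bonds in the imaginary mode.

Now the geometry, starting with the carbon that gives up H4. The path opens with H4-C4 measuring 1.11 Å at the reactant end of the path, and the saddle point has H4-C4 measuring 1.27 Å at the transition state. The forecast of 1.35 Å for H4-C4 is 0.08 Å longer than the calculated value and counts as a hit. At the receiving carbon, the path closes with H4-C8 measuring 1.11 Å at the product end of the path, and the optimised saddle point has H4-C8 measuring 1.52 Å at the transition state. The forecast of 1.42 Å for H4-C8 is 0.10 Å shorter than the calculated value and counts as a hit. The hydroxyl side opens with O3-H3 measuring 0.98 Å at the reactant end of the path, and the saddle point has O3-H3 measuring 1.46 Å at the transition state. At the nitrogen, the same structure has H3-N6 measuring 1.11 Å, and the path closes with H3-N6 measuring 1.02 Å at the product end of the path.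

How far has each bond come at that point? The bond order is a second measure on the same atoms, and charges are IAO charges and bond orders are Wiberg bond orders in the IAO basis, at B3LYP-D3(BJ)/def2-SVP. Among the forming bonds, the bond order of H4-C8 at the transition state, 0.32, is smaller than that of H3-N6, 0.66. Among the breaking bonds, the bond order of H4-C4 at the transition state, 0.60, is larger than that of O3-H3, 0.23. Between the heavy atoms, the saddle point has a bond order of 1.33 for C4-O3 at the transition state and a bond order of 1.32 for C8-N6. Around H4, H4-C8 has covered 35% of the way to its product bond order, and H4-C4 has covered 37% of the way to its product bond order. Around H3, H3-N6 has covered 71% of the way to its product bond order, and O3-H3 has covered 72% of the way to its product bond order. Across the step, the four forming and breaking bonds have made 54% of their change in bond order on average, and the same structure has a synchronicity of 0.78 at the transition state. On the look of the saddle point, the blind forecast that the transition state would be central holds: the saddle point is central.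

What of the frontier orbitals of the separated molecules? Partner A has the HOMO of partner A at -7.3 eV at B3LYP-D3(BJ)/def2-SVP and the LUMO of partner A at 1.4 eV at B3LYP-D3(BJ)/def2-SVP. Partner B has the HOMO of partner B at -6.2 eV at B3LYP-D3(BJ)/def2-SVP and the LUMO of partner B at -0.9 eV at B3LYP-D3(BJ)/def2-SVP. Between the two, the gap from the HOMO of partner A to the LUMO of partner B at B3LYP-D3(BJ)/def2-SVP, 6.3 eV, is smaller than the gap from the HOMO of partner B to the LUMO of partner A at B3LYP-D3(BJ)/def2-SVP, 7.6 eV.

The energies come now, and the level is PBE0-D3(BJ)/def2-TZVP//B3LYP-D3(BJ)/def2-SVP in the gas phase and the energies are given in electronic energy, unless something else is named; a barrier is counted from the separated molecules. Across the drawn step the calculation gives a reaction energy of 1.1 kcal/mol in electronic energy between the separate, relaxed molecules of the two sides at PBE0-D3(BJ)/def2-TZVP//B3LYP-D3(BJ)/def2-SVP in the gas phase. Bringing the two molecules to their saddle-point shapes has a price, and the electronic distortion energy of partner A at B3LYP-D3(BJ)/def2-SVP in the gas phase, 74.3 kcal/mol, is larger than that of partner B, 11.2 kcal/mol. Once distorted, the partners meet with an electronic interaction energy of -66.4 kcal/mol between the two distorted partners at the transition state at B3LYP-D3(BJ)/def2-SVP in the gas phase. A first figure for the climb is a barrier in electronic energy above the separated molecules at B3LYP-D3(BJ)/def2-SVP in the gas phase that comes to 19.2 kcal/mol. A second figure for the climb is a barrier in electronic energy above the separated molecules at PBE0-D3(BJ)/def2-TZVP//B3LYP-D3(BJ)/def2-SVP in the gas phase that comes to 23.8 kcal/mol. The blind forecast of 39.0 kcal/mol for the barrier in electronic energy above the separated molecules at PBE0-D3(BJ)/def2-TZVP//B3LYP-D3(BJ)/def2-SVP in the gas phase lies 15.2 kcal/mol over the calculated value.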